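A: Start with the bonds. In `[N:9]1=[CH:8][O:5][CH2:2][CH2:3]1` two ring bonds have to go: C8-O5 breaks and C2-C3 breaks. No new bond forms between the fragments.
B: And what is left behind?
A: O5 and C2 stay joined and leave as `[O:5]=[CH2:2]`, where C2-O5 rises to a double bond. C8, N9 and C3 stay joined as `[N+:9](=[CH-:8])=[CH2:3]`, where C3-N9 rises to a double bond. As drawn, that fragment carries a positive formal charge on N9 and a negative one on C8.
B: So the ring of the reactant falls into two pieces in the same step. What does the saddle point look like?
A: The reacting atoms form a ring of five atoms there. The saddle point and the minima on both sides of it were optimised at B3LYP-D3(BJ)/def2-SVP; every other level is a single point on those structures.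
B: Then the open questions are plain. How high is the barrier at the level of the geometries? How does the number differ at the other levels? And how does the reaction energy stand beside it?
A: The convention comes before any energy: barriers are counted from the minimum at the reactant end of the path; unless something else is named they are given in electronic energy, in the gas phase, at B3LYP-D3(BJ)/def2-SVP.
B: Go on with the level of the geometries.
A: For the cleavage the calculation finds a 71.6 kcal/mol barrier in electronic energy above the minimum at the reactant end of the path at B3LYP-D3(BJ)/def2-SVP in the gas phase. Between the end points it has a 65.4 kcal/mol reaction energy in electronic energy between the minima at the two ends of the path at B3LYP-D3(BJ)/def2-SVP in the gas phase.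
B: Next, the level whose name lacks the dispersion term.
A: There the step has a 72.1 kcal/mol barrier in electronic energy above the minimum at the reactant end of the path at B3LYP/def2-SVP//B3LYP-D3(BJ)/def2-SVP in the gas phase. As for the shift, set against B3LYP-D3(BJ)/def2-SVP, B3LYP/def2-SVP//B3LYP-D3(BJ)/def2-SVP moves the barrier, counted from the minimum at the reactant end of the path, by 0.4 kcal/mol, which counts as about the same, both in electronic energy in the gas phase. The products lie at a 64.6 kcal/mol reaction energy in electronic energy between the minima at the two ends of the path at B3LYP/def2-SVP//B3LYP-D3(BJ)/def2-SVP in the gas phase.
B: Now the two levels with the other basis set. Which one do you take next?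
A: This one yields a 78.1 kcal/mol barrier in electronic energy above the minimum at the reactant end of the path at M06-2X/def2-TZVP//B3LYP-D3(BJ)/def2-SVP in the gas phase. Set against B3LYP-D3(BJ)/def2-SVP, M06-2X/def2-TZVP//B3LYP-D3(BJ)/def2-SVP raises the barrier, counted from the minimum at the reactant end of the path, by 6.5 kcal/mol, both in electronic energy in the gas phase. Alongside stands a 71.5 kcal/mol reaction energy in electronic energy between the minima at the two ends of the path at M06-2X/def2-TZVP//B3LYP-D3(BJ)/def2-SVP in the gas phase.
B: And the remaining level?
A: For the end points it gives a 72.8 kcal/mol reaction energy in electronic energy between the minima at the two ends of the path at ωB97M-V/def2-TZVP//B3LYP-D3(BJ)/def2-SVP in the gas phase. The saddle point comes out with a 79.3 kcal/mol barrier in electronic energy above the minimum at the reactant end of the path at ωB97M-V/def2-TZVP//B3LYP-D3(BJ)/def2-SVP in the gas phase.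
B: What is the shift against the level of the geometries?
A: Set against B3LYP-D3(BJ)/def2-SVP, ωB97M-V/def2-TZVP//B3LYP-D3(BJ)/def2-SVP raises the barrier, counted from the minimum at the reactant end of the path, by 7.7 kcal/mol, both in electronic energy in the gas phase.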